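`CC[C:3]1=[CH:9][CH:4]=[CH:2][C@@H:7]1[Si:6](C)(C)C>>CC[C:3]1([Si:6](C)(C)C)[CH:9]=[CH:4][CH:2]=[CH:7]1`

`C[Si:6](C)(C)[C@@H:7]1[CH:2]=[CH:4][CH:9]=[C:3]1c1ccco1>>C[Si:6](C)(C)[C:3]1(c2ccco2)[CH:7]=[CH:2][CH:4]=[CH:9]1`

Taken from left to right as drawn, the one reaction is a [1,5]-sigmatropic shift of a silyl group around a cyclopentadiene ring and so is the other.

The ethyl member and the 2-furyl member share one ring of five carbons, C3, C9, C4, C2 and C7, and one trimethylsilyl group, attached through Si6. On each left-hand side stands a cyclopentadiene with Si6 on the saturated ring carbon C7, which also bears a hydrogen. On each right-hand side stands an isomer with Si6 on the saturated ring carbon C3, the ring neighbour of C7. In both reactions Si6-C3 forms and Si6-C7 breaks. C7-C2 rises to a double bond and C9-C4 rises to a double bond; C3-C9 drops to a single bond and C4-C2 drops to a single bond. The one group that is changed stands on C3: an ethyl group in the ethyl member, and in the 2-furyl member a furan ring joined through the carbon next to its oxygen. On both sides of each reaction this group is attached directly to C3, an atom whose bonds change. On the left-hand side C3 is a doubly bonded ring carbon next to C7, the carbon that holds Si6; on the right-hand side C3 holds both Si6 and the group.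

One definition serves both members: right-hand side less left-hand side, taken between the reactant and the product, each at its lowest located minimum; reaction energies are ranked with their signs, the more negative being the lower, and not ranked at 1.0 kcal/mol or less apart; the reaction energies compared are electronic ones, for the gas phase; the four numbers rest on the structures optimised at B3LYP-D3(BJ)/def2-SVP.

For the reaction energy at B3LYP/def2-SVP the calculation returns 4.2 kcal/mol for the ethyl member and 8.4 kcal/mol for the 2-furyl member: the ethyl member is lower in reaction energy by 4.2 kcal/mol.

The reaction energies at B3LYP-D3(BJ)/def2-SVP are 3.4 kcal/mol (the ethyl member) and 7.5 kcal/mol (the 2-furyl member), so that the ethyl member lies 4.1 kcal/mol lower.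

The 2-furyl member's reaction energy less the ethyl member's equals the energy of an exchange on paper, in which the 2-furyl member's reaction runs forwards and the ethyl member's backwards.

From B3LYP/def2-SVP to B3LYP-D3(BJ)/def2-SVP, -0.8 kcal/mol is the shift of the ethyl member's reaction energy and -0.9 kcal/mol that of the 2-furyl member's: the difference goes from +4.2 kcal/mol to +4.1 kcal/mol, a change of 0.1 kcal/mol.

The count for this class covers 132 pairs built from 107 reactions: the median shift of a reaction energy is 1.1 kcal/mol in size, the median change of a difference 0.5 kcal/mol; eight in ten differences change by 0.9 kcal/mol or less; of 94 pairs with a lower member at B3LYP/def2-SVP, that member is still the lower at B3LYP-D3(BJ)/def2-SVP in 90, the other one in none, and the call is too close in 4; that count includes this pair.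

Looking ahead to the next pair of this class, estimate the difference at B3LYP-D3(BJ)/def2-SVP by the one at B3LYP/def2-SVP; eight times out of ten the two lie within 0.9 kcal/mol; the lower member stays the lower in 90 of 94 pairs that can be ranked; one reaction energy alone shifts by 1.1 kcal/mol in the median, at least double the 0.5 kcal/mol of a difference; the counts compare one setting with the other and give no verdict on either level.

In this pair the difference changes by 0.1 kcal/mol, within the rule's 0.9 kcal/mol; and the ethyl member keeps the lower reaction energy from B3LYP/def2-SVP to B3LYP-D3(BJ)/def2-SVP.

How often such an estimate holds was counted on some computed cases of the class; for further cases it may hold less often.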